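Let us put the step on the board: `C1[C@@H]2[C@@H](CC[C@H](c3ccccc3[C@@](OCC(F)(F)F)([NH+:8]3CCCC3)[O-:6])C2)CN[C@@H]1C(O)=O.c1cc[nH:4][c:3](=[O:9])c1>>C(O)(=O)[C@@H]1C[C@@H]2[C@@H](CC[C@@H](C2)c2c(cccc2)[C@@]([OH:6])(OCC(F)(F)F)[N:8]2CCCC2)CN1.[OH:9][c:3]1[n:4]cccc1`. On the left, one tetrahedral carbon carries four different things: O6, drawn with a minus sign; N8, a ring nitrogen drawn with a plus sign and bearing H8; a trifluoroethoxy group; and an aryl ring. That aryl ring links the carbon to a fused ring system with a carboxylic acid group and a ring amine. None of the bonds in that ring system changes in the drawing. In the pyridone, H4 sits on N4, and N4 is bonded to C3, which carries O9 as a carbonyl oxygen. The drawing shows a proton relay by way of 2-pyridone which converts a zwitterionic tetrahedral adduct into the neutral one.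

Now we count what has to change. Two bonds form, O6-H4 and H8-O9, and two break, N8-H8 and N4-H4. In the drawn product, O9-C3 drops to a single bond, with the former H8 on O9 and the former H4 on O6. The questions on the board are plain ones. There are two hydrogens to account for, so what does each look like at the saddle point? Does the pyridone hold H4 or has O6 taken it? Where is H8? And what has become of the carbonyl bond?

One convention for the numbers: bond orders are Wiberg's, from GFN2-xTB.

Which of the two forming bonds is the shorter at the saddle point? O6-H4 at the saddle, 1.16 Å, is shorter than H8-O9, 1.57 Å. And the two breaking bonds? N4-H4 at the transition state, 1.33 Å, is longer than N8-H8, 1.08 Å. We need the other two pictures beside these. The reactant has N8-H8 at 1.04 Å in the path's first minimum and an N4-H4 distance of 1.05 Å in the path's first minimum. The product has O6-H4 of length 0.99 Å at the path's end and an H8-O9 distance of 1.00 Å at the path's product end.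

Back at the transition state, we look at H4 between its two partners, where the calculation finds an O6-H4 bond order of 0.48 in the transition structure beside an N4-H4 bond order of 0.38. Then H8 between its two partners: we read an N8-H8 bond order of 0.73 beside an H8-O9 bond order of 0.15. The carbonyl bond of the pyridone comes out with an O9-C3 bond order of 1.41.

Only now do we turn to the energy. For what comes next, barriers start from the reactant-side minimum, in gas-phase electronic energy, unless noted; at the start of the path the molecules form a single complex. The neural network potential OrbMol v2 produced both geometries and energies. How high is the saddle point? We find a barrier that comes to 3.7 kcal/mol. And where does the step come out? The computed answer is a -3.0 kcal/mol reaction energy between the minima at either end, where the products lie together as one complex. A single initial conformer stands behind the barrier. The potential mimics ωB97M-V with def2-TZVPD. The energy of the saddle point was lowered by three tenths of a kcal/mol, to match DFT on like steps.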